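Look first at what the forecaster could see, and what it could not. It had the structures, the bonds that change, the level, the medium and the question put to it. It had no number of the calculation, so you may picture someone with a pencil, a drawing and nothing else. Here is that drawing: `N#CC[CH:3]=[N+:6]([O-])[O-].[CH2:9]=[O:1]>>N#CC[C@@H:3]([N+:6](=O)[O-])[CH2:9][O-:1]`. The step drawn here, read from left to right, is an addition of a nitronate to an aldehyde, the carbon-carbon step of the Henry reaction. Partner A is `N#CC[CH:3]=[N+:6]([O-])[O-]`, which bears C3 and N6, and partner B is `[CH2:9]=[O:1]`, which bears O1 and C9.

What can you read off the drawing yourself? C3 carries a hydrogen, the cyanomethyl chain and the nitrogen N6, and N6 bears two oxygens. C9 is the carbonyl carbon, joined to O1 and two hydrogens. The new bond is C3-C9, and it forms between the two partners. C9-O1 drops to a single bond, and O1 ends up with a negative charge. C3-N6 drops to a single bond too, one bond from N6 to oxygen rises to a double bond, and N6 ends up in a nitro group.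

So what would someone say from the structures alone? The forecaster judged formaldehyde the most reactive carbonyl partner it could imagine. The attack of C3 on C9 should be easy on that account. The forecaster reasoned that the cyanomethyl substituent would weaken that attack only slightly. The forecaster thought the nitronate a stabilized, delocalized anion, and it argued that a localized charge on O1 would cost some of that stabilization. From this balance the forecaster guessed a value for the barrier. And where on the path should the saddle point lie? The forecaster inferred that so reactive an electrophile would bring the transition state early. C3-C9 should still be long there, and the forecaster guessed a length for it.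

Now leave the drawing and turn to the calculation. Barriers are counted from the complex of the two partners; unless something else is named they are given in free energy (low modes after Grimme, 1 atm), in a conductor-like polarizable continuum model of dimethyl sulfoxide, at ωB97M-V/def2-TZVP//B3LYP-D3(BJ)/ma-def2-SVP (with p functions on hydrogen); the geometries were optimised in that medium too. How high is the climb? Keeping the structures of the saddle point and of the minima on both sides as B3LYP-D3(BJ)/ma-def2-SVP (with p functions on hydrogen) gave them, the barrier in free energy (low modes after Grimme, 1 atm) above the complex of the two partners in a conductor-like polarizable continuum model of dimethyl sulfoxide is 2.9 kcal/mol at B3LYP-D3(BJ)/ma-def2-SVP (with p functions on hydrogen), 3.3 kcal/mol at B3LYP-D3(BJ)/def2-TZVP, 5.1 kcal/mol at M06-2X/def2-TZVP, 4.9 kcal/mol at ωB97X-D/def2-TZVP and 5.3 kcal/mol at ωB97M-V/def2-TZVP. The blind forecast of 11.0 kcal/mol for the barrier in free energy (low modes after Grimme, 1 atm) above the complex of the two partners at ωB97M-V/def2-TZVP//B3LYP-D3(BJ)/ma-def2-SVP (with p functions on hydrogen) in a conductor-like polarizable continuum model of dimethyl sulfoxide came out 5.7 kcal/mol too high. The step as a whole comes with a reaction energy in free energy (low modes after Grimme, 1 atm) between the minima at the two ends of the path at ωB97M-V/def2-TZVP//B3LYP-D3(BJ)/ma-def2-SVP (with p functions on hydrogen) in a conductor-like polarizable continuum model of dimethyl sulfoxide that comes to -1.0 kcal/mol.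

What does the climb ask of each partner? The electronic distortion energy of partner A at B3LYP-D3(BJ)/ma-def2-SVP (with p functions on hydrogen) in a conductor-like polarizable continuum model of dimethyl sulfoxide, 4.0 kcal/mol, is smaller than that of partner B, 6.2 kcal/mol. Set against these stands an electronic interaction energy of -13.5 kcal/mol between the two distorted partners at the transition state at B3LYP-D3(BJ)/ma-def2-SVP (with p functions on hydrogen) in a conductor-like polarizable continuum model of dimethyl sulfoxide. And what of the orbitals across the two partners? The gap from the HOMO of partner A to the LUMO of partner B at B3LYP-D3(BJ)/ma-def2-SVP (with p functions on hydrogen), 3.9 eV, is smaller than the gap from the HOMO of partner B to the LUMO of partner A at B3LYP-D3(BJ)/ma-def2-SVP (with p functions on hydrogen), 7.3 eV.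

Now the saddle point itself: how far apart are the two carbons there? The optimised structure has C3-C9 at 2.10 Å at the transition state. The forecast of 2.20 Å for C3-C9 came out 0.10 Å too long, which counts as a hit. Compare C3-C9 at 1.61 Å at the product end of the path.

How far have the electrons moved by then? Bond orders are Wiberg bond orders in the IAO basis and charges are IAO charges, at B3LYP-D3(BJ)/ma-def2-SVP (with p functions on hydrogen). On charge, partner A has given up 0.34 e of charge at the transition state, and partner B has taken up 0.34 e of charge at the transition state. On the bonds, the saddle point shows a bond order of 0.38 for C3-C9 at the transition state, alongside a bond order of 1.20 for C3-N6 and a bond order of 1.58 for C9-O1. Where does that leave the new bond on its way? C3-C9 stands at 39% of its change in bond order. As for the position of the saddle point on the path, the blind forecast that the transition state would be early holds: the saddle point is early.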